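Put `C/[N+:1]([O-:6])=[CH:7]/C1CC1` and `COC[CH:8]=[CH2:4]` on the board: which alkene carbon ends up bonded to O6, and does the approach run endo or exo?

Let us read the drawing slowly. In the dipole, N1 stands in the middle, carrying the methyl group and the positive formal charge; O6 carries the negative formal charge, and C7 carries the cyclopropyl ring. On the alkene, C8 bears the methoxymethyl group and C4 is the bare methylene end. The two ends of the dipole, O6 and C7, have to find the two alkene carbons, and there are two ways to pair them.

One pairing is `C/[N+:1]([O-:6])=[CH:7]/C1CC1.COC[CH:8]=[CH2:4]>>COC[C@H:8]1[O:6][N:1](C)[C@H:7](C2CC2)[CH2:4]1`: C7-C4 forms, O6-C8 forms, and the substituted carbon ends up at oxygen. The other is `C/[N+:1]([O-:6])=[CH:7]/C1CC1.COC[CH:8]=[CH2:4]>>COC[C@H:8]1[C@@H:7](C2CC2)[N:1](C)[O:6][CH2:4]1`: C7-C8 forms, O6-C4 forms, and the substituted carbon ends up at carbon. In both, C7-N1 and C4-C8 each drop to a single bond, and a ring of five atoms closes. Within a pairing the new bonds are the same, and the two members go by the names endo and exo. The oxygen pairing leads to `COC[C@@H]1C[C@@H](C2CC2)N(C)O1` on the endo path and `COC[C@@H]1C[C@H](C2CC2)N(C)O1` on the exo path; the carbon pairing leads to `COC[C@@H]1CON(C)[C@H]1C1CC1` on the endo path and `COC[C@@H]1CON(C)[C@@H]1C1CC1` on the exo path.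

Four paths, then, from one pair of molecules. How far has each new bond come at its transition state? How high is each barrier? And what goes along with the barrier?

Take the endo substituted carbon at oxygen path. Its saddle point shows lengths of 2.14 Å for C7-C4 and 2.12 Å for O6-C8 at the transition state of the endo substituted carbon at oxygen path. How far have those two bonds come? As our yardstick, by bond order is meant the Wiberg bond order in the IAO basis, at B3LYP-D3(BJ)/def2-SVP. C7-C4 has made 43% of its change in bond order at the transition state of the endo substituted carbon at oxygen path, and O6-C8 has made 36% of its change in bond order. We need a height next, and the level is ωB97M-V/def2-TZVP//B3LYP-D3(BJ)/def2-SVP in the gas phase, the energies are given in electronic energy and a barrier is counted from the separated molecules, unless something else is named. The calculation gives this path a 12.7 kcal/mol barrier in electronic energy above the separated molecules at ωB97M-V/def2-TZVP//B3LYP-D3(BJ)/def2-SVP in the gas phase on the endo substituted carbon at oxygen path.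

Now the exo substituted carbon at carbon path, with the other pairing and the other name. The optimised structure has lengths of 2.19 Å for C7-C8 and 2.08 Å for O6-C4 at the transition state of the exo substituted carbon at carbon path. C7-C8 has made 41% of its change in bond order, and O6-C4 has made 40% of its change in bond order. In the calculation this path has a 15.4 kcal/mol barrier in electronic energy above the separated molecules at ωB97M-V/def2-TZVP//B3LYP-D3(BJ)/def2-SVP in the gas phase on the exo substituted carbon at carbon path.

We keep the exo name and go back to the oxygen pairing, C7-C4 with O6-C8. Here the saddle point has lengths of 2.16 Å for C7-C4 and 2.12 Å for O6-C8 at the transition state of the exo substituted carbon at oxygen path. C7-C4 has made 42% of its change in bond order, and O6-C8 has made 36% of its change in bond order. Computed, this path shows a 12.2 kcal/mol barrier in electronic energy above the separated molecules at ωB97M-V/def2-TZVP//B3LYP-D3(BJ)/def2-SVP in the gas phase on the exo substituted carbon at oxygen path.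

That leaves the endo substituted carbon at carbon path, C7-C8 with O6-C4. Its optimised transition state has lengths of 2.15 Å for C7-C8 and 2.06 Å for O6-C4 at the transition state of the endo substituted carbon at carbon path. C7-C8 has made 42% of its change in bond order, and O6-C4 has made 40% of its change in bond order. We write beside this path a 13.4 kcal/mol barrier in electronic energy above the separated molecules at ωB97M-V/def2-TZVP//B3LYP-D3(BJ)/def2-SVP in the gas phase on the endo substituted carbon at carbon path.

Now the four barriers stand side by side, and the two oxygen paths ask for a direct look. The barrier in electronic energy above the separated molecules at ωB97M-V/def2-TZVP//B3LYP-D3(BJ)/def2-SVP in the gas phase of the endo substituted carbon at oxygen path and that of the exo substituted carbon at oxygen path lie 0.5 kcal/mol apart, which counts as about the same. The exo substituted carbon at oxygen path and the endo substituted carbon at oxygen path lie too close to name a winner. Across the exo pair, going from the exo substituted carbon at carbon path to the exo substituted carbon at oxygen path lowers the barrier in electronic energy above the separated molecules at ωB97M-V/def2-TZVP//B3LYP-D3(BJ)/def2-SVP in the gas phase by 3.2 kcal/mol, from 15.4 kcal/mol to 12.2 kcal/mol. Next we set one oxygen path beside one carbon path: going from the exo substituted carbon at oxygen path to the endo substituted carbon at carbon path raises the barrier in electronic energy above the separated molecules at ωB97M-V/def2-TZVP//B3LYP-D3(BJ)/def2-SVP in the gas phase by 1.2 kcal/mol, from 12.2 kcal/mol to 13.4 kcal/mol. On the endo side, the barrier in electronic energy above the separated molecules at ωB97M-V/def2-TZVP//B3LYP-D3(BJ)/def2-SVP in the gas phase on the endo substituted carbon at oxygen path, 12.7 kcal/mol, and that on the endo substituted carbon at carbon path, 13.4 kcal/mol, are about the same. Over the whole board we have a range of 3.2 kcal/mol between the lowest and the highest value of the barrier in electronic energy above the separated molecules at ωB97M-V/def2-TZVP//B3LYP-D3(BJ)/def2-SVP in the gas phase in the series, and the highest barrier in electronic energy above the separated molecules at ωB97M-V/def2-TZVP//B3LYP-D3(BJ)/def2-SVP in the gas phase in the series is 15.4 kcal/mol, on the exo substituted carbon at carbon path.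

Where does each transition state stand along its path? For the oxygen pairing, the transition state of the exo substituted carbon at oxygen path is early, and the transition state of the endo substituted carbon at oxygen path is early. For the carbon pairing, the transition state of the exo substituted carbon at carbon path is central, and the transition state of the endo substituted carbon at carbon path is central. On the exo carbon path we can also put the two new bonds next to each other: C7-C8 and O6-C4 are about equally far along at the transition state of the exo substituted carbon at carbon path.

We turn to the four products. In rising order of the reaction energy in electronic energy between the separate, relaxed molecules of the two sides at ωB97M-V/def2-TZVP//B3LYP-D3(BJ)/def2-SVP in the gas phase: the exo substituted carbon at oxygen path, -35.3 kcal/mol; the endo substituted carbon at oxygen path, -34.1 kcal/mol; the endo substituted carbon at carbon path, -32.8 kcal/mol, and the exo substituted carbon at carbon path, -32.8 kcal/mol, about the same. Does the reaction energy go along with the barrier here? Among the four paths, in every pair that differs in both, the lower barrier in electronic energy above the separated molecules at ωB97M-V/def2-TZVP//B3LYP-D3(BJ)/def2-SVP in the gas phase goes with the lower reaction energy between the separate, relaxed molecules of the two sides; in one further pair the barrier differs though the reaction energy does not.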